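`C[Si](C)(C)[N:3]=[N+:2]=[N-:8].c1coc(C[C:4]#[CH:7])n1>>C[Si](C)(C)[n:3]1[n:2][n:8][cH:7][c:4]1Cc1ncco1`

`N#CC[N:3]=[N+:2]=[N-:8].c1coc(C[C:4]#[CH:7])n1>>N#CC[n:3]1[n:2][n:8][cH:7][c:4]1Cc1ncco1`

One class holds both reactions shown: taken from left to right as drawn, either one is a 1,3-dipolar cycloaddition of an azide to an alkyne.

The trimethylsilyl member and the cyanomethyl member have the same alkyne on the left-hand side. Its end carbon C7 carries a hydrogen and its inner carbon C4 carries a methylene, which links to a five-membered ring holding one oxygen and one nitrogen, at the ring carbon between those two atoms. Beside the alkyne stands an azide, a chain of three nitrogens, N3, N2 and N8, with a formal plus on N2 and a formal minus on N8. On the right-hand side of each reaction there is one molecule, with a new five-membered ring of N3, N2, N8, C7 and C4. The right-hand side has two bonds that the left-hand side lacks: N3-C4 and N8-C7. No bonded pair of atoms comes apart, but C4-C7 is a triple bond on the left-hand side and a ring bond on the right-hand side, and the formal charges on N2 and N8 are gone.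

The one change is the group on N3. In the trimethylsilyl member, a silicon with three methyl groups is bonded directly to N3. In the cyanomethyl member, a methylene is bonded to N3 and carries the cyano group, which stands one carbon away from N3. On the left-hand side this group sits on the end of the azide chain; on the right-hand side it sits on a ring nitrogen next to C4, the ring carbon that carries the methylene bridge.

What is compared throughout is the electronic reaction energy in the gas phase; the same structures, those optimised at B3LYP-D3(BJ)/def2-SVP, are used at both levels; one definition serves both members: right-hand side less left-hand side, taken between the separate, relaxed molecules of the two sides; lower means more negative or less positive, and a lower member is named only where the two differ by more than 1.0 kcal/mol.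

At B3LYP/def2-SVP the reaction energy of the trimethylsilyl member is -60.5 kcal/mol and that of the cyanomethyl member -72.0 kcal/mol; the cyanomethyl member's reaction energy is the lower of the two, by 11.5 kcal/mol.

The trimethylsilyl member has a reaction energy of -71.1 kcal/mol at B3LYP-D3(BJ)/def2-SVP, the cyanomethyl member one of -79.6 kcal/mol; the difference comes to 8.5 kcal/mol, and the lower value belongs to the cyanomethyl member.

On paper, the cyanomethyl member's reaction forwards and the trimethylsilyl member's backwards add up to an exchange, whose energy is the cyanomethyl member's reaction energy less the trimethylsilyl member's.

As the level changes, the trimethylsilyl member's reaction energy shifts by -10.6 kcal/mol, the cyanomethyl member's by -7.6 kcal/mol; the difference between the two changes by 3.0 kcal/mol, from -11.5 kcal/mol to -8.5 kcal/mol.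

In this class, where 697 pairs of 504 reactions are counted, this change of level shifts a reaction energy by 6.4 kcal/mol and the difference within a pair by 0.5 kcal/mol, median sizes; in eight pairs out of ten the difference changes by at most 1.0 kcal/mol; 446 pairs can be ranked at B3LYP/def2-SVP, and at B3LYP-D3(BJ)/def2-SVP the ranking is unchanged in 388, reversed in 4 and lost, as too close, in 54; this pair is one of the pairs counted for the class.

For a pair of the class that was not counted, the difference at B3LYP/def2-SVP is kept as the estimate at B3LYP-D3(BJ)/def2-SVP, with 1.0 kcal/mol either way covering eight cases out of ten; the lower member stays the lower in 388 of 446 pairs that can be ranked; a difference changes by 0.5 kcal/mol in the median, a reaction energy on its own shifts by 6.4 kcal/mol: at least twice as much; whether either level is right in itself, these counts do not say.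

Held against that rule, this pair's difference changes by 3.0 kcal/mol, outside the rule's 1.0 kcal/mol; the ranking is the same both times: the cyanomethyl member lies lower at B3LYP/def2-SVP and at B3LYP-D3(BJ)/def2-SVP.

How often such an estimate holds was counted on some computed cases of the class; for further cases it may hold less often.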